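In `C=[C:8]=[C:9](C(C)O)[O:6][C:3](C)=O>>C=[C:8]([C:3](C)=O)[C:9](C(C)O)=[O:6]`, C3-C8 forms and C3-O6 breaks. This step is classed by the bonds that change in it: a carbon-carbon bond forms, a carbon-oxygen bond breaks, a carbon-oxygen single bond becomes a double bond and a carbon-carbon double bond becomes a single bond; the other members are steps that start from one molecule, taken from a public data set and computed anew, that share this pattern. The sorting looks at the changing bonds and at which of them share an atom, at nothing beyond in the molecule; the members hold up to 10 non-hydrogen atoms. The reactant `C=[C:8]=[C:9]([O:6][C:3](C)=O)C(C)O` is an allene: three carbons in a row joined by two double bonds, running from a methylene end through the central atom C8 to the substituted end C9. C8 carries no substituent. C9 carries two: a hydroxyethyl group, attached through the carbon that holds the hydroxyl group and a methyl group, and the oxygen O6. O6 links C9 to C3, the carbonyl carbon of an acetate ester, and C3 also bears a methyl group and a carbonyl oxygen. C3 and C8 are not bonded in the reactant; the connection between them runs through O6 and C9. In the step, the acetyl unit made up of C3, its methyl group and its carbonyl oxygen passes from O6 to C8. C9-O6 rises to a double bond and C9-C8 drops to a single bond. At the saddle point the reacting atoms C3, O6, C9 and C8 form a ring of four atoms. In the product `C=[C:8]([C:3](C)=O)[C:9](=[O:6])C(C)O`, C8 stands between two ketone carbons, C3 and C9, with the methylene carbon as its third neighbour, and O6 is now the carbonyl oxygen of C9. Counted from the minimum at the reactant end of the path: electronic energies, gas phase, geometries from B3LYP-D3(BJ)/def2-SVP throughout. The barrier of this step: 41.0 kcal/mol at M06-2X/def2-TZVP; 37.8 kcal/mol at ωB97M-V/def2-TZVP; the move, -3.2 kcal/mol. Over 82 steps of the class, computed alike, that change has a median of -3.0 kcal/mol; its middle eight tenths run from -3.8 kcal/mol to -1.1 kcal/mol: this step lies inside that span. For a next step of this class computed alike: add the class's median to the barrier at M06-2X/def2-TZVP and allow for 1.9 kcal/mol: in eight of ten or more of these steps the sum lay that near the barrier at ωB97M-V/def2-TZVP. Left as it stands, this step's 41.0 kcal/mol at M06-2X/def2-TZVP lies 3.2 kcal/mol from its barrier at ωB97M-V/def2-TZVP; the class's median added gives a sum of 38.0 kcal/mol, 0.2 kcal/mol away: within the allowance. The 82 steps counted include this step.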